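`COc1cccc[c:6]1[O:5][C:8](SC)=[S:3]>>COc1cccc[c:6]1[S:3][C:8](SC)=[O:5]`

`CS[C:8](=[S:3])[O:5][c:6]1ccccc1-c1cccc(Cl)c1>>CS[C:8]([S:3][c:6]1ccccc1-c1cccc(Cl)c1)=[O:5]`

Read from left to right, both reactions drawn here are of one class: each is a 1,3 shift of an aryl group from oxygen to sulfur in O-aryl thiono compounds.

Both the methoxy member and the 3-chlorophenyl member keep the same reacting core: a benzene ring whose carbon C6 carries O5, with O5 joined to the thiocarbonyl carbon C8. C8 has a double bond to S3 and a single bond to the sulfur of a methylthio group, and that methylthio group stays in place on C8 throughout. In both reactions the C6-S3 bond forms and the C6-O5 bond breaks, so the ring ends up on sulfur. O5-C8 rises to a double bond and C8-S3 drops to a single bond.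

The one change between the two members lies on the benzene ring, at the ring carbon next to C6. That ring carbon is itself outside the bond changes. In the methoxy member it carries a methoxy group, attached through the oxygen of that group. In the 3-chlorophenyl member it carries a second benzene ring, joined carbon to carbon, and the chlorine atom stands on that second ring, further off from the reacting atoms. Each product keeps its group on the same ring carbon, next to C6, and C6 now carries S3. C8 in each product is a carbonyl carbon, double-bonded to O5, with S3 and the methylthio sulfur as its single-bonded neighbours.

The barriers are given at B3LYP-D3(BJ)/def2-SVP, in the gas phase, all of them; a barrier means, for both members, the height above the reactant at its lowest located minimum; at 1.0 kcal/mol or less a gap counts as too close to call; both kinds of energy are computed on one set of geometries, optimised at B3LYP-D3(BJ)/def2-SVP, with the harmonic frequencies from there; a free energy here means 298.15 K and an ideal gas at 1 atm for every molecule.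

In electronic energy the calculation gives 41.5 kcal/mol for the methoxy member and 40.6 kcal/mol for the 3-chlorophenyl member; at 0.9 kcal/mol apart the two are too close to call.

In free energy the barrier is 40.6 kcal/mol for the methoxy member and 39.3 kcal/mol for the 3-chlorophenyl member; between the two lies a gap of 1.3 kcal/mol, the 3-chlorophenyl member being the lower.

The change from electronic energy to free energy moves the methoxy member's barrier by -0.9 kcal/mol and the 3-chlorophenyl member's by -1.3 kcal/mol: the gap (the 3-chlorophenyl member's barrier less the methoxy member's) goes from -0.9 kcal/mol to -1.3 kcal/mol and so moves by 0.4 kcal/mol.

Across 160 counted pairs of 145 reactions in this class, a barrier's move has a median size of 1.4 kcal/mol, a gap's move one of 0.3 kcal/mol, and eight of ten gaps move by no more than 0.5 kcal/mol; taken over the 41 pairs whose gap is called in electronic energy: the same order in free energy in 29, the other order in none, too close to call in 12; this pair is among those counted.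

As for a further pair of this class, what the gap is in electronic energy serves as the estimate in free energy, and eight of ten stay within 0.5 kcal/mol of that; the barriers themselves move at least twice as far: 1.4 kcal/mol in the median against 0.3 kcal/mol; these numbers leave aside how near the harmonic treatment comes to the truth.

Worked on this pair: a move of 0.4 kcal/mol, within the allowance of 0.5 kcal/mol; in electronic energy the two are too close to call; in free energy the 3-chlorophenyl member has the lower barrier.

How often such an estimate holds was counted on some computed cases of the class; for further cases it may hold less often.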